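Which carbon of the double bond takes which end of the azide? The partners are the azide `Fc1ccc([N:5]=[N+:3]=[N-:4])cc1` and the alkene `CS(=O)(=O)/[CH:9]=[CH:2]/C`. In the azide, N5 carries the fluorophenyl ring, N3 stands in the middle of the nitrogen chain, and N4 is the terminal nitrogen. In the alkene, C9 carries the methylsulfonyl group and C2 carries the methyl group. Two new bonds must tie the nitrogen chain to the two alkene carbons, and a five-membered ring of three nitrogens and two carbons closes.

The fork lies in the pairing of these atoms. On the methylsulfonyl-bearing carbon at terminal nitrogen path, drawn as `Fc1ccc([N:5]=[N+:3]=[N-:4])cc1.CS(=O)(=O)/[CH:9]=[CH:2]/C>>CS(=O)(=O)[C@@H:9]1[N:4]=[N:3][N:5](c2ccc(F)cc2)[C@H:2]1C`, N5-C2 and N4-C9 form. On the methylsulfonyl-bearing carbon at substituted nitrogen path, drawn as `Fc1ccc([N:5]=[N+:3]=[N-:4])cc1.CS(=O)(=O)/[CH:9]=[CH:2]/C>>CS(=O)(=O)[C@H:9]1[N:5](c2ccc(F)cc2)[N:3]=[N:4][C@@H:2]1C`, N5-C9 and N4-C2 form. On both paths C2-C9 drops to a single bond, and N5-N3 drops to a single bond as well. The products are isomers that differ in where the methylsulfonyl group stands. In `C[C@H:2]1[C@H:9](S(C)(=O)=O)[N:4]=[N:3][N:5]1c1ccc(F)cc1` its carbon is bonded to N4, and the methyl-bearing carbon is bonded to N5, the nitrogen with the fluorophenyl ring. In `C[C@H:2]1[N:4]=[N:3][N:5](c2ccc(F)cc2)[C@@H:9]1S(C)(=O)=O` the methylsulfonyl-bearing carbon is itself bonded to N5, and the methyl-bearing carbon is bonded to N4. Four questions are open, and this discussion confines them to these two computed paths. How far have the new bonds come at each transition state? How evenly do they move? How high is each barrier? What separates the two saddle points?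

The bonds come first, and the bond orders are of Wiberg's kind, in the IAO basis, at B3LYP-D3(BJ)/def2-SVP. On the methylsulfonyl-bearing carbon at terminal nitrogen path, the reacting atoms form a ring of five atoms at the transition state. There, N5-C2 has covered 37% of the way to its product bond order at the transition state of the methylsulfonyl-bearing carbon at terminal nitrogen path, and N4-C9 has covered 34% of the way to its product bond order. N5-C2 and N4-C9 are about equally far along at the transition state of the methylsulfonyl-bearing carbon at terminal nitrogen path. The two forming bonds have made 35% of their change in bond order on average at the transition state of the methylsulfonyl-bearing carbon at terminal nitrogen path, and the optimised structure has a synchronicity of 0.96 at the transition state of the methylsulfonyl-bearing carbon at terminal nitrogen path.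

On the methylsulfonyl-bearing carbon at substituted nitrogen path, the reacting atoms again form a ring of five atoms at the transition state. For the pairing made here, N5-C9 has covered 34% of the way to its product bond order at the transition state of the methylsulfonyl-bearing carbon at substituted nitrogen path, and N4-C2 has covered 43% of the way to its product bond order. The two forming bonds have made 39% of their change in bond order on average, and the structure has a synchronicity of 0.88 at the transition state of the methylsulfonyl-bearing carbon at substituted nitrogen path.

Both paths start from the azide and the alkene as drawn above, and the barriers can now be set beside each other. For everything that comes next, here the level is ωB97M-V/def2-TZVP//B3LYP-D3(BJ)/def2-SVP in the gas phase, energies are told in electronic energy and a barrier is measured from the separated molecules, save where something else is named. Setting the two saddle points side by side, the calculation finds that going from the methylsulfonyl-bearing carbon at substituted nitrogen path to the methylsulfonyl-bearing carbon at terminal nitrogen path lowers the barrier in electronic energy above the separated molecules at ωB97M-V/def2-TZVP//B3LYP-D3(BJ)/def2-SVP in the gas phase by 1.4 kcal/mol, from 17.9 kcal/mol to 16.5 kcal/mol. With both barriers in place, the methylsulfonyl-bearing carbon at terminal nitrogen path is favoured over the methylsulfonyl-bearing carbon at substituted nitrogen path, of the paths computed.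

What separates the two saddle points? One question concerns the forming bonds as a pair, and on this count the mean share of their change in bond order that the two forming bonds have made at the transition state of the methylsulfonyl-bearing carbon at substituted nitrogen path, 39%, and that at the transition state of the methylsulfonyl-bearing carbon at terminal nitrogen path, 35%, are about the same. Where on its path does each saddle point stand? The transition state is early in both paths. How evenly do the two new bonds move on each path? The synchronicity at the transition state of the methylsulfonyl-bearing carbon at terminal nitrogen path, 0.96, is larger than that at the transition state of the methylsulfonyl-bearing carbon at substituted nitrogen path, 0.88.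

Attention then passes from the saddle points to the two isomeric products, and the reaction energy in electronic energy between the separate, relaxed molecules of the two sides at ωB97M-V/def2-TZVP//B3LYP-D3(BJ)/def2-SVP in the gas phase on the methylsulfonyl-bearing carbon at substituted nitrogen path, -30.3 kcal/mol, and that on the methylsulfonyl-bearing carbon at terminal nitrogen path, -31.0 kcal/mol, are about the same. One comparison of barriers remains: the barrier in electronic energy above the separated molecules at B3LYP-D3(BJ)/def2-SVP in the gas phase on the methylsulfonyl-bearing carbon at substituted nitrogen path, 9.6 kcal/mol, and that on the methylsulfonyl-bearing carbon at terminal nitrogen path, 9.4 kcal/mol, are about the same.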